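The bonds to be made and broken come first, and they can be read off `C[C@H:5]1[S:2][CH:1]=[C:8]1c1ccc(C(F)(F)F)cc1>>C/[CH:5]=[C:8](\c1ccc(C(F)(F)F)cc1)[CH:1]=[S:2]`. S2-C5 breaks. S2-C1 rises to a double bond, C8-C5 rises to a double bond and C1-C8 drops to a single bond. The ring as drawn has four atoms, and the opened chain keeps every substituent: the methyl group stays on C5, and the phenyl ring with its trifluoromethyl group stays on C8. As drawn, from left to right, this step is a four-electron ring opening of a 2H-thiete.

What has to be known now? How high is the saddle point between the two minima? When somebody quotes that height, which kind of energy is meant, and which level of theory? And where does the product lie against the reactant?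

A number needs its terms stated. Unless something else is named, barriers are counted from the reactant at its lowest located minimum and given in electronic energy, in the gas phase, at ωB97M-V/def2-TZVP//B3LYP-D3(BJ)/def2-SVP. On those terms, the calculation finds a 28.2 kcal/mol barrier in electronic energy above the reactant at its lowest located minimum at ωB97M-V/def2-TZVP//B3LYP-D3(BJ)/def2-SVP in the gas phase.

Bare electronic energy ignores vibration, so zero-point energy is the first thing to check. Including it gives a 26.9 kcal/mol barrier in electronic energy with zero-point energy above the reactant at its lowest located minimum at ωB97M-V/def2-TZVP//B3LYP-D3(BJ)/def2-SVP in the gas phase. The same question can be put to the level of the geometries. Going from electronic energy to electronic energy with zero-point energy at B3LYP-D3(BJ)/def2-SVP in the gas phase lowers the barrier, counted from the reactant at its lowest located minimum, by 1.3 kcal/mol.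

Enthalpy comes next, and here the step has a 26.8 kcal/mol barrier in enthalpy above the reactant at its lowest located minimum at ωB97M-V/def2-TZVP//B3LYP-D3(BJ)/def2-SVP in the gas phase. Going from electronic energy to enthalpy at B3LYP-D3(BJ)/def2-SVP in the gas phase lowers the barrier, counted from the reactant at its lowest located minimum, by 1.4 kcal/mol.

What about free energy? The harmonic treatment yields a 26.9 kcal/mol barrier in free energy (harmonic, 1 atm) above the reactant at its lowest located minimum at ωB97M-V/def2-TZVP//B3LYP-D3(BJ)/def2-SVP in the gas phase. Going from electronic energy to free energy (harmonic, 1 atm) at B3LYP-D3(BJ)/def2-SVP in the gas phase lowers the barrier, counted from the reactant at its lowest located minimum, by 1.3 kcal/mol.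

Soft vibrations deserve a second look. The treatment after Grimme gives each vibration an entropy between that of a harmonic oscillator and that of a free rotor, nearer the rotor the softer the vibration, while zero-point energy and enthalpy stay harmonic. With it, the calculation arrives at a 26.9 kcal/mol barrier in free energy (low modes after Grimme, 1 atm) above the reactant at its lowest located minimum at ωB97M-V/def2-TZVP//B3LYP-D3(BJ)/def2-SVP in the gas phase. Going from electronic energy to free energy (low modes after Grimme, 1 atm) at B3LYP-D3(BJ)/def2-SVP in the gas phase lowers the barrier, counted from the reactant at its lowest located minimum, by 1.3 kcal/mol.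

Does the standard state matter here? The harmonic treatment now gives a 26.9 kcal/mol barrier in free energy (harmonic, 1 M) above the reactant at its lowest located minimum at ωB97M-V/def2-TZVP//B3LYP-D3(BJ)/def2-SVP in the gas phase. Going from electronic energy to free energy (harmonic, 1 M) at B3LYP-D3(BJ)/def2-SVP in the gas phase lowers the barrier, counted from the reactant at its lowest located minimum, by 1.3 kcal/mol. The treatment after Grimme gives a 26.9 kcal/mol barrier in free energy (low modes after Grimme, 1 M) above the reactant at its lowest located minimum at ωB97M-V/def2-TZVP//B3LYP-D3(BJ)/def2-SVP in the gas phase. Going from electronic energy to free energy (low modes after Grimme, 1 M) at B3LYP-D3(BJ)/def2-SVP in the gas phase lowers the barrier, counted from the reactant at its lowest located minimum, by 1.3 kcal/mol.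

One doubt remains: how much hangs on the functional and basis set? Level after level on the same structures (the saddle point and the minima on both sides, from B3LYP-D3(BJ)/def2-SVP), the barrier in electronic energy above the reactant at its lowest located minimum in the gas phase reads 22.5 kcal/mol at B3LYP-D3(BJ)/def2-SVP, 27.2 kcal/mol at M06-2X/6-311+G(d,p), 27.3 kcal/mol at ωB97X-D/6-311+G(d,p) and 28.2 kcal/mol at ωB97M-V/def2-TZVP. Taking the levels one at a time, with B3LYP-D3(BJ)/def2-SVP as the reference, M06-2X/6-311+G(d,p)//B3LYP-D3(BJ)/def2-SVP gives a barrier, counted from the reactant at its lowest located minimum, that is 4.7 kcal/mol higher, in electronic energy in the gas phase. Likewise, with B3LYP-D3(BJ)/def2-SVP as the reference, ωB97X-D/6-311+G(d,p)//B3LYP-D3(BJ)/def2-SVP gives a barrier, counted from the reactant at its lowest located minimum, that is 4.8 kcal/mol higher, in electronic energy in the gas phase.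

That leaves the far end of the path. The step has a reaction energy that comes to 2.0 kcal/mol in electronic energy between the minima at the two ends of the path at ωB97M-V/def2-TZVP//B3LYP-D3(BJ)/def2-SVP in the gas phase. The calculation also shows a reaction energy that comes to -1.9 kcal/mol in electronic energy between the minima at the two ends of the path at B3LYP-D3(BJ)/def2-SVP in the gas phase.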